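The forecaster thought of charge on seeing these structures: `c1c(n(C)c(C)c1-c1csc(n1)NC([C@@H](NC(=O)OC(C)(C)C)[N:4](CCC[CH2:3][Br:5])CC(O)=O)=O)C>>O=C(Nc1scc(-c2c(n(C)c(C)c2)C)n1)[C@H]([N+:4]1([CH2:3]CCC1)CC(=O)O)NC(OC(C)(C)C)=O.[Br-:5]`

The drawing shows a cyclisation in which an amine displaces bromide from its own chain.

In the reactant N4 carries a four-carbon chain with Br5 on its terminal carbon, C3. The product holds a five-membered ring around a positive nitrogen, and bromide appears as a separate ion. N4-C3 forms and C3-Br5 breaks.

What should this closure cost? The forecaster reasoned that a neutral reactant would turn into a separated cation and anion. It thought that only the molecule itself could stabilise that growing separation of charge. Such a step should be expensive.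

What should shift that cost? Closing a five-membered ring was thought to be easy. The forecaster argued that two neighbours of N4 would weaken its lone pair. The carboxymethyl group and the carbon bearing the amide and carbamate groups were thought to draw electron density away, and that should make N4 a poorer nucleophile. The forecaster reasoned that the acid proton and the amide and carbamate protons could reach the departing bromide and stabilise it. It concluded that this internal help would bring the barrier down.

What should the transition state look like? The forecaster pictured a late, charge-separated structure. It expected C3-Br5 to be well stretched and N4-C3 to be only moderately longer than a finished bond.

Now the calculation. OrbMol v2 (a neural network potential) supplied both geometries and energies. The measure is gas-phase electronic energy, from the reactant-side minimum, where nothing else is named.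

How high is the climb? The computation shows a barrier of 32.6 kcal/mol. The blind guess of 23.0 kcal/mol for the barrier proved 9.6 kcal/mol too low. The path was traced from one starting conformer.

What does the step as a whole come to? Here the figure is a 10.7 kcal/mol reaction energy from one end of the path to the other, the products lying together as an ion pair.

How far have the two bonds come? Wiberg bond orders stem from GFN2-xTB. The optimised saddle point carries a bond order of 0.39 for N4-C3 in the transition state and a bond order of 0.49 for C3-Br5.

Next, the distances of the new bond. The computed structures show an N4-C3 separation of 1.52 Å at the product end of the path and an N4-C3 distance of 1.95 Å at the saddle point. The guess of 2.08 Å for N4-C3 ended up 0.13 Å too long.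

The breaking bond remains. For it the structures show C3-Br5 measuring 1.95 Å at the start of the path and a C3-Br5 distance of 2.60 Å at the saddle. The forecast of 2.55 Å for C3-Br5 came out 0.05 Å too short. The potential approximates ωB97M-V/def2-TZVPD. The uphill reaction energy belongs to the gas phase. A polar solvent stabilises the ammonium and bromide ions, and there such a ring closure runs downhill.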